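The reactant `COC(=O)[C:10]1=[C:6](c2cccnc2)[N:2](C)[C:4](=[O:7])[C:5]1=[O:8]` is a five-membered ring with one nitrogen atom. N2 carries a methyl group and is bonded to C4, a carbonyl carbon with O7 on it. Next to C4 stands C5, another carbonyl carbon, with O8 on it. C5 is bonded to C10, which carries the methyl ester group, and C10 is double-bonded to C6, which bears the pyridine ring and is bonded to N2. C4 therefore sits between the ring nitrogen and the carbonyl group at C5.

The reaction as drawn is `COC(=O)[C:10]1=[C:6](c2cccnc2)[N:2](C)[C:4](=[O:7])[C:5]1=[O:8]>>COC(=O)[C:10](/[C:6](c1cccnc1)=[N:2]/C)=[C:5]=[O:8].[C-:4]#[O+:7]`. As drawn, from left to right, this step is a loss of carbon monoxide from a pyrrole-2,3-dione to an imidoylketene. The products are `C/N=C(/C(=C=O)C(=O)OC)c1cccnc1`, an open chain, and `[C-:4]#[O+:7]`, in which C4 and O7 carry the formal charges. Charges are IAO charges and bond orders are Wiberg bond orders in the IAO basis.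

Two bonds break, N2-C4 and C4-C5, and both of them are bonds of C4. C4 departs with O7 as carbon monoxide. N2, C6, C10 and C5 stay linked in one chain, in that sequence. In this open chain, N2-C6 rises to a double bond, C10-C6 drops to a single bond and C5-C10 rises to a double bond; in the carbon monoxide, C4-O7 rises to a triple bond. C5 keeps O8 and has C10 as its one other partner. The methyl group on N2, the ester group on C10 and the pyridine ring on C6 appear on both sides of the arrow.

Energies are given in electronic energy at B3LYP-D3(BJ)/def2-SVP in the gas phase, unless something else is named, and a barrier is counted from the minimum at the reactant end of the path. The atom to look at along the path is C4, with its bonds to N2 and C5. At these two bonds, 26% into the stretch of the path in which the bonds change, the electronic energy at B3LYP-D3(BJ)/def2-SVP in the gas phase stands at 32.0 kcal/mol above the minimum at the reactant end of the path; N2-C4 is 1.70 Å long (bond order 0.73), C4-C5 is 1.91 Å long (0.62).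

How high is the barrier? The calculation gives a barrier of 45.2 kcal/mol in electronic energy above the minimum at the reactant end of the path at B3LYP-D3(BJ)/def2-SVP in the gas phase. Beside it stands a barrier of 42.3 kcal/mol in electronic energy above the minimum at the reactant end of the path at ωB97M-V/def2-TZVP//B3LYP-D3(BJ)/def2-SVP in the gas phase.

Where does the transition state lie? The transition state comes at 55% of the stretch of the path in which the bonds change. For the same two bonds on C4, 55% into the stretch of the path in which the bonds change, the electronic energy at B3LYP-D3(BJ)/def2-SVP in the gas phase stands at 45.2 kcal/mol above the minimum at the reactant end of the path; N2-C4 is 2.11 Å long (bond order 0.30), C4-C5 is 2.26 Å long (0.24). At 55% of that stretch the path is not yet at its end: the energy there lies 9.6 kcal/mol above the minimum at the product end of the path. The step has a 35.6 kcal/mol reaction energy in electronic energy between the minima at the two ends of the path at B3LYP-D3(BJ)/def2-SVP in the gas phase.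

How far have the bond changes come at the transition state? Judged by how far the bond changes have come at the transition state, 73% on average (under 40% early, over 60% late), the transition state is late; the per cent of the stretch says where it lies on the way, which is another measure. Along the path the bonds change in one stage. B3LYP-D3(BJ)/def2-SVP puts this step's reaction energy too high: on the same geometries ωB97M-V/def2-TZVP gives +26.2 kcal/mol.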